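The starting molecule is `C=NCOC`, with labels `[CH3:6][O:5][CH2:3][N:8]=[CH2:1]`. Read along the chain, a terminal methylene C1 is doubly bonded to the nitrogen N8, N8 is singly bonded to the methylene C3, C3 carries the ether oxygen O5, and O5 carries a methyl group at C6. H6 is one of the hydrogens on that methyl carbon. N8 bears no hydrogen in the drawing, and no atom has a formal charge.

What has to happen to reach the products? They are `[NH+:8](=[CH2:1])[CH2-:3]` and `[O:5]=[CH2:6]`. The bond C3-O5 breaks, which separates the chain into a nitrogen fragment and an oxygen fragment. The bond C6-H6 breaks as well, and N8-H6 forms, so the hydrogen leaves the methyl carbon and ends on nitrogen. C6-O5 rises to a double bond, which turns the methoxy end into the carbonyl product. In the nitrogen fragment the drawing places a positive formal charge on N8 and a negative one on C3.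

Which atoms take part at the saddle point? They are H6, C6, O5, C3 and N8, and at the transition state the reacting atoms form a ring of five atoms. The saddle point and the minima on both sides of it were optimised at B3LYP-D3(BJ)/def2-SVP.

How high is the barrier, and how much does its value move when the energies on these geometries are taken at other levels? One convention comes in front of any energy: unless something else is named, an energy here is an electronic energy at B3LYP-D3(BJ)/def2-SVP in the gas phase, and a barrier is counted from the minimum at the reactant end of the path.

What does the dispersion term contribute? According to the calculation, at B3LYP-D3(BJ)/def2-SVP, in electronic energy, the D3(BJ) dispersion term moves the barrier, counted from the minimum at the reactant end of the path, by 0.6 kcal/mol, which counts as about the same.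

What does the next level do to the barrier? Here in electronic energy in the gas phase, the change from B3LYP-D3(BJ)/def2-SVP to M06-2X/def2-TZVP//B3LYP-D3(BJ)/def2-SVP raises the barrier, counted from the minimum at the reactant end of the path, by 12.3 kcal/mol.

And the remaining level? For that one, in electronic energy in the gas phase, the change from B3LYP-D3(BJ)/def2-SVP to ωB97M-V/def2-TZVP//B3LYP-D3(BJ)/def2-SVP raises the barrier, counted from the minimum at the reactant end of the path, by 12.3 kcal/mol.

Where do the barriers themselves stand? The computed values are as follows: on the geometries optimised at B3LYP-D3(BJ)/def2-SVP, the saddle point's and those of the minima on both sides, the barrier in electronic energy above the minimum at the reactant end of the path in the gas phase comes to 68.8 kcal/mol at B3LYP-D3(BJ)/def2-SVP, 69.4 kcal/mol at B3LYP/def2-SVP, 81.1 kcal/mol at M06-2X/def2-TZVP and 81.0 kcal/mol at ωB97M-V/def2-TZVP.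

What separates the two ends of the path? The geometry's own level yields a reaction energy of 33.1 kcal/mol in electronic energy between the minima at the two ends of the path at B3LYP-D3(BJ)/def2-SVP in the gas phase. With the dispersion term left out comes a reaction energy of 32.8 kcal/mol in electronic energy between the minima at the two ends of the path at B3LYP/def2-SVP//B3LYP-D3(BJ)/def2-SVP in the gas phase. The third level in the sequence has a reaction energy of 40.4 kcal/mol in electronic energy between the minima at the two ends of the path at M06-2X/def2-TZVP//B3LYP-D3(BJ)/def2-SVP in the gas phase. The fourth returns a reaction energy of 39.8 kcal/mol in electronic energy between the minima at the two ends of the path at ωB97M-V/def2-TZVP//B3LYP-D3(BJ)/def2-SVP in the gas phase.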